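Two oxygens on one carbon, and an isopropyl group on one of those oxygens: that is what I see first in this step, `C[CH:9](C)[O:2][CH:5](CN)[OH:6]>>NC[CH:5]=[O:2].C[CH:9](C)[OH:6]`. What is called its class here: steps of two public data sets, computed anew, whose bonds form, break and change in order between the same elements and in the same pattern as this one's.

The starting material, `C[CH:9](C)[O:2][CH:5](CN)[OH:6]`, is a hemiacetal. C5 is the hemiacetal carbon. It bears one hydrogen, the hydroxyl oxygen O6, the ether oxygen O2 and an aminomethyl group, which is a methylene carrying a free primary amine. The amine nitrogen stands two bonds from C5 and has no label, and none of its bonds is on the list of changes. O2 bridges C5 and C9. C9 is the methine carbon of the isopropyl group: it bears one hydrogen and two methyl groups, and O2 is the one oxygen on it. O6 bears one hydrogen, and that hydrogen stays on O6 across the whole equation. No bond to hydrogen changes anywhere in this step.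

Now the bonds between the labelled atoms. C9-O2 breaks and C9-O6 forms, which hands the isopropyl group from O2 to O6. O6-C5 breaks as well, and C5-O2 rises to a double bond. That makes two bonds broken, one formed and one raised in order. At the saddle point C9, O2, C5 and O6 form a ring of four atoms. One molecule goes in and two come out, and every atom of the starting material is found in them. The products are aminoacetaldehyde, `NC[CH:5]=[O:2]`, with a new carbonyl group made of C5 and O2, and isopropyl alcohol, `C[CH:9](C)[OH:6]`, in which O6 now bears C9 beside its hydrogen.

Both barriers are electronic energies in the gas phase, counted from the minimum at the reactant end of the path, on geometries from B3LYP-D3(BJ)/def2-SVP. The barrier of this step: 81.6 kcal/mol at M06-2X/def2-TZVP; 76.2 kcal/mol at ωB97M-V/def2-TZVP; the move, -5.4 kcal/mol. The 112 steps of its class computed alike show -3.6 kcal/mol in the median for that change, eight of ten between -5.0 kcal/mol and -2.8 kcal/mol: this step lies under the lower end of that span. For a next step of this class computed alike: add the class's median to the barrier at M06-2X/def2-TZVP and allow for 1.4 kcal/mol: in eight of ten or more of these steps the sum lay that near the barrier at ωB97M-V/def2-TZVP. For this step the sum did not come within the allowance: 78.0 kcal/mol, 1.8 kcal/mol from its barrier at ωB97M-V/def2-TZVP; with nothing added the two barriers lie 5.4 kcal/mol apart; this step is itself among the 112 steps counted.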